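Student: Can you take me through these two reactions, from the drawings to what the calculation finds for each?

Tutor: Gladly, and we begin where you can check everything yourself, with the structures. The first reaction is `O[CH:10]1O[C:2](=[O:3])C[CH:9]1[OH:13]>>O[CH:10]1O[C:2]1(C[CH:9]=[O:13])[OH:3]`, and the second reaction is `[H]\N=[CH:11]/[C:5](=N/[H])[C:4](/O)=[CH:7]/C>>[H]/N=[CH:11]\[CH:7](C)[C:4](O)=[C:5]=N`. Read each one from left to right and keep an eye on the numbered atoms: they mark where the change happens.

Take the first reaction on its own now. What goes in is a five-membered ring of four carbons and one oxygen, a cyclic ester. Walk round it. C2 is the carbonyl carbon, doubly bonded to O3 and singly bonded to the ring oxygen. The ring oxygen runs on to C10, which bears a hydroxyl group and a hydrogen. C10 is joined to C9, and C9 bears a hydrogen of its own and the hydroxyl group made of O13 and H13. A methylene group links C9 back to C2 and closes the ring. The hydrogens sit on carbon at C9, C10 and the methylene group, and on oxygen in the two hydroxyl groups.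

Now the bonds that change. C10-C9 breaks, and the five-membered ring opens there. C2-C10 forms, and a new three-membered ring closes, made of C2, C10 and the ring oxygen. O13-H13 breaks and O3-H13 forms: H13 passes from one oxygen to the other. C9-O13 rises to a double bond, and C2-O3 drops to a single bond. Followed round as a loop, C2, C10, C9, O13, H13 and O3 are the reacting atoms, and they form a ring of six atoms at the saddle point. The product holds an aldehyde group, whose carbon is C9 and whose oxygen is O13, hanging from C2 through the methylene group. Beside it, C2 now bears a hydroxyl group made of O3 and the former H13, and the hydroxyl group on C10 stays where it was.

Each barrier is counted from the minimum at the reactant end of the path; all stand at ωB97M-V/def2-TZVP on geometries from B3LYP-D3(BJ)/def2-SVP in the gas phase. A frequency calculation at B3LYP-D3(BJ)/def2-SVP gives the zero-point and thermal terms; the temperature is 298.15 K. The barrier of the first reaction, kind by kind, in kcal/mol: 86.7 (electronic energy), 81.6 (with zero-point energy), 81.6 (enthalpy), 81.8 (free energy, harmonic, 1 atm), 81.7 (free energy, low modes after Grimme, 1 M).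

Turn to the second reaction, again atom by atom. An open chain goes in. At one end a methyl group sits on C7, and C7 is doubly bonded to C4. C4 bears a hydroxyl group and is singly bonded to C5. C5 carries an imine group with a hydrogen on its nitrogen, and it is singly bonded to C11. C11 is the carbon of a second imine group, and it ends the chain. The hydrogens sit on the methyl group, on C7, on C11, on the hydroxyl oxygen and on the two nitrogens.

C5-C11 breaks and C11-C7 forms: the imine group built on C11 moves from C5 to C7, across C4. C4-C5 rises to a double bond, and C4-C7 drops to a single bond. C11, C5, C4 and C7 are the reacting atoms, and they form a ring of four atoms at the saddle point. The product has C4 doubly bonded to C5 and C5 doubly bonded to its nitrogen, two double bonds that meet at C5. C7 now bears the methyl group, a hydrogen, C4 and C11. Every hydrogen stays on the atom that bears it at the start.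

From electronic energy to free energy, the second reaction's barrier in kcal/mol reads 90.8 (electronic energy), 86.9 (zero-point energy added), 86.9 (enthalpy), 87.5 (free energy, harmonic, 1 atm), 87.3 (free energy, low modes after Grimme, 1 M). A move of the standard state from 1 atm to 1 M changes neither free-energy barrier: one species goes in and one saddle point comes out in each reaction. The low modes' treatment after Grimme moves the first reaction's barrier by about -0.1 and the second's by about -0.3 kcal/mol in the last step, apart from the standard state.

Now lay the two drawings next to each other. In both, a carbon-carbon bond breaks and another carbon-carbon bond forms. In both, a double bond drawn at the start is a single bond at the end, and a single bond drawn at the start is a double bond at the end. Nitrogen appears in the second reaction alone. The first reaction starts from a ring and the second from an open chain. In the first reaction a hydrogen passes between two oxygen atoms; in the second reaction the four reacting atoms are all carbon. Looking at the atoms at the changing bonds, one or more of the bonds that form or break in the first reaction end at a hydrogen atom, in the second reaction none does; both start from one molecule and end as one; the two are paired because their electronic barriers lie within 5.0 kcal/mol, their heavy atoms within three, they share no molecule and are not of one class.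

In electronic energy the second reaction's barrier is the higher by 4.1 kcal/mol, in free energy (low modes after Grimme, 1 M) by 5.6 kcal/mol: the gap has grown by 1.5 kcal/mol. Zero-point energy changes the first reaction's barrier less the second's by -1.2, the step to enthalpy by 0.0, the step to free energy by -0.4 and the last step by +0.1 kcal/mol; a plus raises the first reaction's barrier against the second's. Of the four steps zero-point energy moves the gap most; among pairs of this kind (a hydrogen at the changing bonds in one reaction alone; both from one molecule to one) chosen as this one is, computed alike, in which one step leads at all, it is that step in 74 of every 100. Zero-point energy shifts the first reaction's barrier by -5.1 and the second reaction's by -3.9 kcal/mol; the lower of the two steps is the first reaction's.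

O13-H13 is the bond of the hydroxyl group on C9, the ring carbon next to C10 in the drawn reactant. Counted off the drawings, the first reaction has six bonds to hydrogen at its start and the second eight. Above 2,500 cm-1 the first reaction has six modes in the reactant and five at the saddle point, the second eight and eight; in both the first count equals the number of bonds to hydrogen atoms; in the first reaction one bond to hydrogen breaks, O13-H13, and one such mode is missing at the saddle point; in the second reaction none breaks and none is missing. The first reaction's zero-point step has -5.4 from the modes above 2,500 cm-1 and +0.3 kcal/mol from all other modes together, the second's -0.2 and -3.7 kcal/mol: the part of the modes above 2,500 cm-1 is the lower in the first reaction. The zero-point step is the lower where a hydrogen is among the atoms whose bonds form or break, as in 79 of 100 pairs of this kind; here every pair of the kind is counted, whichever step leads, and only the two zero-point steps are compared. The modes above 2,500 cm-1 are the stretches of the bonds to hydrogen; in the first reaction the hydrogen whose bond breaks has no such stretch at the saddle point, and that stretch's zero-point energy comes off the barrier; all other modes together close again 4.0 kcal/mol of the gap of 5.2 kcal/mol that the modes above 2,500 cm-1 put between the two zero-point steps.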